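`[CH:8]1=[CH:7][CH2:9][S:1][CH:6]=[CH:4]1`

Notes to self on the sulfur ring. Read the drawing carefully. S1 sits in a six-membered ring between two carbons of different kinds: C9 is a saturated methylene carbon, and C6 carries one hydrogen and a double bond to C4. C9 hangs on C7, and C7 is double-bonded to C8. C4 and C8 are joined by a single bond, which closes the ring. There are no substituents: C9 carries two hydrogens, and each of the other four ring carbons carries one.

The reaction as drawn: `[CH:8]1=[CH:7][CH2:9][S:1][CH:6]=[CH:4]1>>[CH:8](/[CH:7]=[CH2:9])=[CH:4]/[CH:6]=[S:1]`.

As drawn, from left to right, this step is a six-electron ring opening of a 2H-thiopyran, in which the bond from sulfur to the saturated ring carbon breaks, to an open-chain thiocarbonyl compound with a cis middle double bond.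

Now the bookkeeping by hand. S1-C9 breaks, the one bond lost in this step. S1-C6, C9-C7 and C8-C4 each rise to a double bond in the drawing. C7-C8 and C4-C6 each drop to a single bond. In the drawn open chain S1 is bound to C6 alone, and C9 is the methylene end of the chain.

From the structures alone the forecaster reasoned that the loss of S1-C9 would be coupled to the shift of the pi bonds around all six ring atoms. That should give a single transition state with no intermediate and no separate second event. The forecaster reasoned that swapping a carbon-sulfur single bond for a weak carbon-sulfur pi bond would be uphill. An uphill opening should have a late transition state that resembles the open product. S1-C9 should already be stretched at that point, and the pi bonds should have largely relocated. The barrier should go up somewhat with that energy cost, and it should be softened by the long and weak bonds of sulfur.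

Now the path, starting from the ring. Energies are given in electronic energy at B3LYP-D3(BJ)/def2-SVP in the gas phase and a barrier is counted from the minimum at the reactant end of the path, unless something else is named. By bond order is meant the Wiberg bond order in the IAO basis, by charge the IAO charge.

Take S1-C9 as the bond to watch: the point at 2% of the stretch of the path in which the bonds change has an electronic energy at B3LYP-D3(BJ)/def2-SVP in the gas phase of 4.9 kcal/mol above the minimum at the reactant end of the path, with 1.98 Å for S1-C9 (bond order 0.94).

Where does the transition state lie? The transition state lies at 72% of the stretch of the path in which the bonds change. On that position, the blind forecast that the transition state would be late holds: early or late is judged here by the bond order: the breaking bond has come 76% of its way at the transition state (early under 40%, late over 60%), which makes it late; the place on the way, in per cent of the stretch, is a second measure.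

How high is the climb? It comes out as a barrier of 31.9 kcal/mol in electronic energy above the minimum at the reactant end of the path at ωB97M-V/def2-TZVP//B3LYP-D3(BJ)/def2-SVP in the gas phase. Next to it stands a barrier of 24.1 kcal/mol in electronic energy above the minimum at the reactant end of the path at B3LYP-D3(BJ)/def2-SVP in the gas phase. The blind forecast of 31.0 kcal/mol for the barrier in electronic energy above the minimum at the reactant end of the path at B3LYP-D3(BJ)/def2-SVP in the gas phase was 6.9 kcal/mol too high. The blind forecast that the path would run in one stage holds: the path runs in one stage.

Back to S1-C9 now: the point at 74% of the stretch of the path in which the bonds change has an electronic energy at B3LYP-D3(BJ)/def2-SVP in the gas phase of 24.1 kcal/mol above the minimum at the reactant end of the path, with 2.64 Å for S1-C9 (bond order 0.30). The point at 74% of that stretch is not the path's end: its energy stands 4.1 kcal/mol above the minimum at the product end of the path. The calculation gives a reaction energy of 20.0 kcal/mol in electronic energy between the minima at the two ends of the path at B3LYP-D3(BJ)/def2-SVP in the gas phase. With the geometries unchanged, a better level, ωB97M-V/def2-TZVP, gives this step a reaction energy of +27.3 kcal/mol.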